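I start with what is drawn in `CC(C)(C)[C@@H:8]([O:5][CH:6]=[CH2:4])[CH:7]=[CH2:3]`. C8 carries a tert-butyl group, the ether oxygen O5 and the vinyl group of C7 and C3. O5 also carries a second vinyl group, made of C6 and C4. I follow the chain O5, C6, C4, then C3, C7, C8. That is six atoms, so the two methylene ends C4 and C3 can meet. C4-C3 forms. O5-C8 breaks. C6-O5 rises to a double bond, and C8-C7 rises to a double bond. C4-C6 drops to a single bond, and C7-C3 drops to a single bond. I arrive at the aldehyde `CC(C)(C)/C=C\CCC=O`. The reacting atoms form a ring of six atoms at the transition state, in chair shape.

How high is the climb? The forecaster reasoned that the cis alkene of the product puts the tert-butyl group in a pseudo-axial place in the chair. It expected this to cost energy against the parent ether without substituents. The forecaster thought that the break at a secondary carbon would be somewhat easier, but that the axial penalty should outweigh this.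

How much energy is released? The forecaster expected the trade of an alkene for a carbonyl group to pay strongly. It reasoned that the internal alkene should add to this, and that the cis arrangement would take some back.

I fix my convention now: barriers are counted from the reactant at its lowest located minimum; unless something else is named they are given in electronic energy, in the gas phase, at ωB97M-V/def2-TZVP//B3LYP-D3(BJ)/def2-SVP. On the climb, the blind forecast of 31.0 kcal/mol for the barrier in electronic energy above the reactant at its lowest located minimum at ωB97M-V/def2-TZVP//B3LYP-D3(BJ)/def2-SVP in the gas phase came out 6.4 kcal/mol too low. The blind forecast of -18.0 kcal/mol for the reaction energy in electronic energy between the separate, relaxed molecules of the two sides at ωB97M-V/def2-TZVP//B3LYP-D3(BJ)/def2-SVP in the gas phase came out 4.9 kcal/mol too low.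

Next I keep the geometries and change only the method. I find that with the saddle point and the minima on both sides kept as optimised at B3LYP-D3(BJ)/def2-SVP, the barrier in electronic energy above the reactant at its lowest located minimum in the gas phase comes to 31.3 kcal/mol at B3LYP-D3(BJ)/def2-SVP, 32.0 kcal/mol at B3LYP/6-31G(d), 38.3 kcal/mol at M06-2X/def2-TZVP, 37.1 kcal/mol at ωB97X-D/def2-TZVP and 37.4 kcal/mol at ωB97M-V/def2-TZVP. I take the shifts one at a time. Set against B3LYP-D3(BJ)/def2-SVP, B3LYP/6-31G(d)//B3LYP-D3(BJ)/def2-SVP moves the barrier, counted from the reactant at its lowest located minimum, by 0.7 kcal/mol, which counts as about the same, both in electronic energy in the gas phase. Then, set against B3LYP-D3(BJ)/def2-SVP, M06-2X/def2-TZVP//B3LYP-D3(BJ)/def2-SVP raises the barrier, counted from the reactant at its lowest located minimum, by 7.0 kcal/mol, both in electronic energy in the gas phase. Finally, set against B3LYP-D3(BJ)/def2-SVP, ωB97X-D/def2-TZVP//B3LYP-D3(BJ)/def2-SVP raises the barrier, counted from the reactant at its lowest located minimum, by 5.8 kcal/mol, both in electronic energy in the gas phase.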